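In the step `[CH3:9][OH:6].C[C:1](c1c(F)c(F)c(F)c(F)c1F)=[O:5]>>[CH2:9]=[O:6].C[C@H:1](c1c(F)c(F)c(F)c(F)c1F)[OH:5]`, C9 carries O6, H6 sits on O6, and H9 sits on C9 beside two other hydrogens. C1 carries a methyl group and a pentafluorophenyl ring and is double-bonded to O5; the five remaining ring carbons each bear a fluorine. As drawn, from left to right, this step is an uncatalysed transfer of two hydrogens from an alcohol to a carbonyl group. H9 has to leave C9 and H6 has to leave O6, so H9-C9 and O6-H6 break, while H9-C1 and H6-O5 form. C9-O6 rises to a double bond and C1-O5 drops to a single bond, which gives `C=O` and `C[C@@H](O)c1c(F)c(F)c(F)c(F)c1F`.

The forecaster reasoned that both hydrogens would move through a single transition state. It expected no intermediate on the way, so the path should run in one stage. It thought the alcohol would be a poor hydride donor. The pentafluorophenyl group should make C1 more electrophilic, but the forecaster argued that a transfer with no metal or acid to polarize the carbonyl group would still be costly. The forecaster reasoned that H6 would be the more mobile particle. O5 should receive it before the carbon framework distorts enough for the transfer of H9, so O6-H6 was expected to stretch before H9-C9. It pictured the two ends as roughly symmetric in bond orders and expected a central transition state.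

Barriers are counted from the complex of the two partners; unless something else is named they are given in electronic energy, in the gas phase, at B3LYP-D3(BJ)/def2-SVP. The bond orders are of Wiberg's kind, in the IAO basis and the charges are IAO charges. The atoms to look at are H9, moving from C9 to C1, and H6, moving from O6 to O5. 23% into the stretch of the path in which the bonds change, the electronic energy at B3LYP-D3(BJ)/def2-SVP in the gas phase stands at 20.4 kcal/mol above the complex of the two partners; H9-C1 is 1.70 Å long (bond order 0.11), H6-O5 is 1.47 Å long (0.16), H9-C9 is 1.12 Å long (0.83), O6-H6 is 0.99 Å long (0.71).

Where does the transition state lie? The transition state lies at 45% of the stretch of the path in which the bonds change. The blind forecast that the transition state would be central holds: judged by how far the bond changes have come at the transition state, 52% on average (under 40% early, over 60% late), the transition state is central; the per cent of the stretch says where it lies on the way, which is another measure. For the height of this saddle point, the calculation gives a 38.7 kcal/mol barrier in electronic energy above the complex of the two partners at ωB97M-V/def2-TZVP//B3LYP-D3(BJ)/def2-SVP in the gas phase. Beside it stands a 34.3 kcal/mol barrier in electronic energy above the complex of the two partners at B3LYP-D3(BJ)/def2-SVP in the gas phase. The blind forecast of 44.0 kcal/mol for the barrier in electronic energy above the complex of the two partners at B3LYP-D3(BJ)/def2-SVP in the gas phase was 9.7 kcal/mol too high.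

Do the two new bonds to H6 and H9 change together or one after the other? Along the path H6-O5 and H9-C1 change together. Turning to the two bonds that break, the blind forecast that O6-H6 would change before H9-C9 along the path stays open: the calculation does not settle it.

Now the bonds to look at are H9-C9 and O6-H6. 50% into the stretch of the path in which the bonds change, the electronic energy at B3LYP-D3(BJ)/def2-SVP in the gas phase stands at 32.5 kcal/mol above the complex of the two partners; H9-C1 is 1.26 Å long (bond order 0.58), H6-O5 is 1.07 Å long (0.58), H9-C9 is 1.43 Å long (0.33), O6-H6 is 1.32 Å long (0.29). The point at 50% of that stretch is not the path's end: its energy stands 25.9 kcal/mol above the minimum at the product end of the path. The step has a 6.6 kcal/mol reaction energy in electronic energy between the minima at the two ends of the path at B3LYP-D3(BJ)/def2-SVP in the gas phase. The blind forecast that the path would run in one stage holds: the path has a single stage.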